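`COC(OC)/[CH:7]=[CH:8]/[CH:6]=[CH:9]\[CH:4]=[C:1]=O`

Reading the drawing comes before anything else. C1 is the ketene carbon: it carries no hydrogen and has one double bond to oxygen and another to C4. At the other end of the chain is C7, which carries one hydrogen and the dimethoxymethyl group, a carbon with two methoxy groups on it. That group sits directly on C7. Between C4 and C7 lie C9, C6 and C8, and each of these three carbons has one hydrogen. The double bond between C7 and C8 is drawn trans. The one between C6 and C9 is drawn cis, with C4 and C8 on the same side of it.

The step as drawn: `COC(OC)/[CH:7]=[CH:8]/[CH:6]=[CH:9]\[CH:4]=[C:1]=O>>COC(OC)[C@@H:7]1[CH:8]=[CH:6][CH:9]=[CH:4][C:1]1=O`

As drawn, from left to right, this step is a six-electron ring closure of a dienylketene to a cyclohexa-2,4-dienone.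

The drawn product has a six-membered ring with a ketone in it. C1-C7 is the one new bond, and it closes the ring. C4-C9 and C6-C8 each rise to a double bond. C1-C4, C9-C6 and C8-C7 each drop to a single bond. C1 keeps its oxygen as the ketone. C7 is the stereocentre drawn in the product, with the dimethoxymethyl group still on it.

Now for the path, which needs its conventions stated. Barriers are counted from the minimum at the reactant end of the path; unless something else is named they are given in electronic energy, in the gas phase, at B3LYP-D3(BJ)/def2-SVP. For the bonds, the charges are IAO charges and the bond orders are of Wiberg's kind, in the IAO basis.

The atoms to watch are C1 and C7, the two ends of the chain. At 25% of the stretch of the path in which the bonds change the electronic energy at B3LYP-D3(BJ)/def2-SVP in the gas phase is 4.9 kcal/mol above the minimum at the reactant end of the path, with C1-C7 at 2.36 Å (bond order 0.16).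

Where does the transition state lie? The transition state lies at 39% of the stretch of the path in which the bonds change. Judged by how far the bond changes have come, the transition state is early.

How high is that saddle point? The calculation finds a barrier in electronic energy above the minimum at the reactant end of the path at B3LYP-D3(BJ)/def2-SVP in the gas phase that comes to 5.7 kcal/mol. Right beside it stands a barrier in electronic energy above the minimum at the reactant end of the path at ωB97M-V/def2-TZVP//B3LYP-D3(BJ)/def2-SVP in the gas phase that comes to 9.3 kcal/mol.

Do the bonds change together or one after the other? Along the path the bonds change in one stage.

And where on the stretch is the new ring bond half made? C1-C7 is half changed at 55% of the stretch of the path in which the bonds change.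

Back to C1 and C7 once more. At 99% of the stretch of the path in which the bonds change the electronic energy at B3LYP-D3(BJ)/def2-SVP in the gas phase is 18.3 kcal/mol below the minimum at the reactant end of the path, with C1-C7 at 1.64 Å (bond order 0.89). The point at 99% of that stretch is not the path's end: its energy stands 7.5 kcal/mol above the minimum at the product end of the path. The step as a whole carries a -25.8 kcal/mol reaction energy in electronic energy between the minima at the two ends of the path at B3LYP-D3(BJ)/def2-SVP in the gas phase.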